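Which bonds form and which break in the two rearrangements drawn below, and what does the calculation find for each on the way from the reactant to the saddle point?

Drawn with labels, `C1O[CH:9]=[N:13][C@H:4]2C[C@@H:6]12>>C1O[C@H:9]2[N:13]=[CH:4]C[C@@H:6]12` is the first reaction. In it C6-C9 forms and C6-C4 breaks. Drawn the same way, `CC[n:7]1[cH:1][n:8]c[cH:5]1>>CC[NH+:7]1[CH:1]=[N:8]C=[C-:5]1` is the second reaction. In it N7-H5 forms and C5-H5 breaks. One bond forms and one bond breaks in each.

The reactant of the first reaction, `C1O[CH:9]=[N:13][C@H:4]2C[C@@H:6]12`, is bicyclic. A three-membered ring made of carbon alone is fused to a six-membered ring. The carbon ring holds C4, C6 and an unlabelled methylene group. The other ring runs from C6 through a second methylene group to an oxygen atom, then to C9, N13 and C4, and returns to C6. C9 carries one hydrogen, is bonded to the oxygen and is doubly bonded to N13; oxygen, C9 and N13 make up a cyclic imidate unit. N13 has no hydrogen and is singly bonded to C4. C4 and C6 each carry one hydrogen. In the reaction C6 lets go of C4 and takes hold of C9, the other end of the chain C4, N13, C9. The double bond moves the opposite way: C9-N13 drops to a single bond and N13-C4 rises to a double bond. The reacting atoms C6, C4, N13 and C9 form a ring of four at the saddle point.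

The product `C1O[C@H:9]2[N:13]=[CH:4]C[C@@H:6]12` is again bicyclic, with different rings. A four-membered ring with one oxygen, an oxetane, is fused to a five-membered ring with one nitrogen. The oxetane holds the methylene group next to oxygen, the oxygen itself, C9 and C6. The nitrogen ring holds C9, N13, C4, the methylene group of the former cyclopropane, and C6. C6-C9, the new bond, is shared by the two rings. Present at the end and absent at the start are the oxetane, a carbon C9 with four single bonds that is bonded to both oxygen and nitrogen, and an imine carbon C4 with its hydrogen. Gone are the cyclopropane and the imidate unit.

The reactant of the second reaction, `CC[n:7]1[cH:1][n:8]c[cH:5]1`, is an imidazole with an ethyl group on N7. It has a single ring of five atoms. Around the ring stand N7, C1, N8, an unlabelled carbon and C5. C1 lies between the two nitrogen atoms and carries one hydrogen; the unlabelled carbon carries one as well; C5, next to N7, carries H5. N8 has neither a hydrogen nor a substituent. H5 moves from C5 to its neighbour N7. Three of the five named atoms form a ring at the saddle point.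

In the product `CC[NH+:7]1[CH:1]=[N:8]C=[C-:5]1` N7 has four bonds, to the ethyl group, to the former H5, to C1 and to C5, and is drawn with a positive formal charge. C5 is left without hydrogen, keeps its two ring bonds and is drawn with a negative formal charge. The ring is drawn with two localised double bonds, one from C1 to N8 and one from C5 to the unlabelled carbon. The ring and the ethyl group stay in place, and no bond between two heavy atoms forms or breaks. New are the two formal charges and a hydrogen on nitrogen.

The two reactions are alike in several points. Each reactant is a neutral ring compound with nitrogen in the ring, and each gives an isomer of itself. In each, one atom moves from a carbon to another atom of the same molecule. They also differ in many points. The migrating atom is a ring carbon in the first reaction and a hydrogen in the second. The first reaction moves its atom across a chain of three atoms, the second to the adjacent atom. The first reaction changes both ring sizes; the second keeps its one ring. The first product is drawn without formal charges, the second with two. The first reactant contains oxygen and two marked stereocentres, the second neither. Read from the two drawings, in the second reaction a hydrogen is among the atoms whose bonds form or break, in the first reaction none is; both start from one molecule and end as one.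

Each barrier is counted from the minimum at the reactant end of the path; all stand at ωB97M-V/def2-TZVP on geometries from B3LYP-D3(BJ)/def2-SVP in the gas phase. A frequency calculation at B3LYP-D3(BJ)/def2-SVP gives the zero-point and thermal terms; the temperature is 298.15 K. From electronic energy to free energy, the first reaction's barrier in kcal/mol reads 87.2 (electronic energy), 84.0 (zero-point energy added), 84.1 (enthalpy), 83.9 (free energy, harmonic, 1 atm), 83.9 (free energy, low modes after Grimme, 1 M). For the second reaction, in kcal/mol: 90.4 in electronic energy, 86.6 with zero-point energy, 86.6 as an enthalpy, 86.9 as a free energy (harmonic, 1 atm), 86.6 as a free energy (low modes after Grimme, 1 M). From 1 atm to 1 M neither free-energy barrier moves: in each reaction one species becomes one saddle point. The low modes' treatment after Grimme moves the first reaction's barrier by about 0.0 and the second's by about -0.2 kcal/mol in the last step, apart from the standard state.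

For the carbon shift around the four atoms C6, C4, N13 and C9, among the 2,894 reactions from one molecule with no hydrogen among the atoms whose bonds form or break, whose changing bonds close a ring of four, the zero-point step has a median of -1.9 and its first and last tenth at -3.3 and -0.8 kcal/mol: the first reaction's, -3.2 kcal/mol, lies between these two tenths. In the move of H5 from C5 to N7, -3.8 kcal/mol is the second reaction's zero-point step; the 624 reactions from one molecule, where a hydrogen goes from carbon to nitrogen, have a median of -3.9, with the first tenth at -4.9 and the last at -3.1 kcal/mol: it lies between the two tenths. Carbon migrates in one drawing and hydrogen in the other, and the calculation finds that zero-point energy shifts the second reaction's barrier by -3.8 and the first reaction's by -3.2 kcal/mol; 0.6 kcal/mol lies between the two steps, and the lower one is the second reaction's. The bicyclic reactant is drawn with seven bonds to hydrogen and the ethylimidazole with eight. The first reaction has seven modes above 2,500 cm-1 in the reactant and seven at the saddle point; the second has eight and seven; in both the first count equals the number of bonds to hydrogen atoms; in the second reaction one bond to hydrogen breaks, C5-H5, and one such mode is missing at the saddle point; in the first reaction none breaks and none is missing. Of the bonds to hydrogen, one drawing keeps all and the other exchanges one: the first reaction's zero-point step has -0.6 from the modes above 2,500 cm-1 and -2.6 kcal/mol from all other modes together, the second's -4.6 and +0.8 kcal/mol: the part of the modes above 2,500 cm-1 is the lower in the second reaction, by 4.0 kcal/mol. With the migrating carbon in one reaction and the migrating hydrogen in the other, in this pair, as in 79 of 100 of its kind, the lower zero-point step is that of the reaction with a hydrogen among the atoms whose bonds form or break. The modes above 2,500 cm-1 are the stretches of the bonds to hydrogen; in the second reaction the hydrogen whose bond breaks has no such stretch at the saddle point, and that stretch's zero-point energy comes off the barrier. For the carbon shift beside the hydrogen shift, the first reaction's barrier less the second's is -3.2 kcal/mol in electronic energy and -2.7 kcal/mol in free energy (low modes after Grimme, 1 M): the gap moves by no more than 1.0 kcal/mol.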